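What sits on the reacting atoms? The nitrone `[CH2:3]=[N+:7]([O-:5])CC(=O)OC` carries two hydrogens on C3 and no other group there, a chain ending in an ester group on N7, and a formal negative charge on O5. Its partner in the 3-pyridyl member is the alkyne `[CH:4]#[C:9]c1cccnc1`, with the ring on C9 and a hydrogen on C4. As drawn, this member runs `COC(=O)C[N+:7](=[CH2:3])[O-:5].c1cncc([C:9]#[CH:4])c1>>COC(=O)C[N:7]1[CH2:3][C:9](c2cccnc2)=[CH:4][O:5]1`. Two bonds form, C3-C9 and O5-C4, and a ring of five atoms closes. In the dimethoxyboryl member the nitrone is the same and the alkyne is `[CH:4]#[C:9]B(OC)OC`, with a dimethoxyboryl group on C9 where the 3-pyridyl group stood. The one change sits directly on C9, an atom that takes a new bond in the reaction.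

What should that swap do, judged from the structures? The forecaster reasoned that the empty p orbital on boron would pull the acceptor orbital of the alkyne down and polarize it toward C4, where the oxygen attacks. It reasoned that the 3-pyridyl group would lower that orbital less and would spread the acceptor lobe over the ring. It argued that the empty boron orbital could also take density from the approaching oxygen. The forecaster concluded that the dimethoxyboryl member would have the lower barrier, and it guessed a size for the gap.

The level is ωB97M-V/def2-TZVP//B3LYP-D3(BJ)/def2-SVP in the gas phase, the energies are given in electronic energy and a barrier is counted from the separated molecules, unless something else is named. On the order of the two members, the blind forecast that the dimethoxyboryl member would have the lower barrier holds: the barrier in electronic energy above the separated molecules at ωB97M-V/def2-TZVP//B3LYP-D3(BJ)/def2-SVP in the gas phase for the dimethoxyboryl member, 8.8 kcal/mol, is lower than that for the 3-pyridyl member, 10.6 kcal/mol. The blind forecast of 3.0 kcal/mol for the gap by which the dimethoxyboryl member would lie below the other, both barriers taken in electronic energy above the separated molecules at ωB97M-V/def2-TZVP//B3LYP-D3(BJ)/def2-SVP in the gas phase, came out 1.2 kcal/mol too large, which counts as a hit. What is the difference between the members, taken directly? The barrier in electronic energy above the separated molecules at ωB97M-V/def2-TZVP//B3LYP-D3(BJ)/def2-SVP in the gas phase of the 3-pyridyl member lies 1.8 kcal/mol above that of the dimethoxyboryl member. What does the geometry method alone give? The barrier in electronic energy above the separated molecules at B3LYP-D3(BJ)/def2-SVP in the gas phase for the dimethoxyboryl member, 2.1 kcal/mol, is lower than that for the 3-pyridyl member, 4.5 kcal/mol.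

How is each transition state built? Answering that takes bonds and charges. Charges are IAO charges and bond orders are Wiberg bond orders in the IAO basis, at B3LYP-D3(BJ)/def2-SVP. Where do the two stand on the path? The transition state is early in both members. The group stands on C9. The bond to ask about is C3-C9, and then O5-C4 at the other alkyne carbon. How far has each come? At the transition state of the 3-pyridyl member, O5-C4 and C3-C9 are about equally far along, and at the transition state of the dimethoxyboryl member, O5-C4 and C3-C9 are about equally far along. And the nitrone atoms, C3 and O5? The two members are about the same in the mean share of their change in bond order that the two forming bonds have made, the charge on C3, the charge on O5 and the synchronicity, all at the transition state. Where does each path end? The reaction energy in electronic energy between the separate, relaxed molecules of the two sides at ωB97M-V/def2-TZVP//B3LYP-D3(BJ)/def2-SVP in the gas phase for the dimethoxyboryl member, -51.5 kcal/mol, is higher than that for the 3-pyridyl member, -53.7 kcal/mol.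

One place is left to inspect: the two alkyne carbons at the transition state. At C9, the atom that carries the change, the charge on C9 at the transition state of the 3-pyridyl member, -0.10 e, is more positive than that at the transition state of the dimethoxyboryl member, -0.24 e. At C4, the charge on C4 at the transition state of the dimethoxyboryl member, -0.10 e, is more positive than that at the transition state of the 3-pyridyl member, -0.14 e. Does the charge on C4 go along with the barrier in this pair?

In this pair the lower barrier in electronic energy above the separated molecules at ωB97M-V/def2-TZVP//B3LYP-D3(BJ)/def2-SVP in the gas phase goes with the less negative charge on C4 at the transition state.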